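`C[N+:1](C)([O-:8])[CH2:4]/[CH:6]=[CH:2]/c1ccc(Br)cc1>>C[N:1](C)[O:8][C@H:2](c1ccc(Br)cc1)[CH:6]=[CH2:4]`

`C[N+:1](C)([O-:8])[CH2:4]/[CH:6]=[CH:2]/C1CC1>>C[N:1](C)[O:8][C@@H:2](C1CC1)[CH:6]=[CH2:4]`

The pair shown is made of two reactions of a single class: each time, from left to right as drawn, a [2,3]-Meisenheimer rearrangement of an allylic amine oxide.

The single change between the two structures is the group on C2: a 4-bromophenyl ring in the 4-bromophenyl member, a cyclopropyl ring in the cyclopropyl member. In the 4-bromophenyl member, the bromine stands para to the ring carbon attached to C2. In the cyclopropyl member, a three-membered carbon ring is joined to C2 through one of its carbons.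

Left-hand side, both members: an amine oxide. N1 is positive and carries two methyl groups, the negative O8 and the methylene carbon C4. C4 is joined to C6, and C6 is double-bonded to C2.

Right-hand side, both members: a neutral molecule, with a terminal vinyl unit made of C6 and C4 attached to C2. The C2-O8 bond forms, so O8 links N1 to C2. The C4-N1 bond breaks. C6-C4 rises to a double bond, and C2-C6 drops to a single bond.

On both sides, in each member, the changed group sits directly on C2, an atom whose bonds change.

Either member's reaction energy is a difference between the reactant and the product, each at its lowest located minimum: right-hand side less left-hand side; the structures of reactants and products were optimised once, at B3LYP-D3(BJ)/def2-SVP, and both levels use them; gas phase and electronic energy are common to the four reaction energies; reaction energies are ranked with their signs, the more negative being the lower, and not ranked at 1.0 kcal/mol or less apart.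

At B3LYP-D3(BJ)/def2-SVP the 4-bromophenyl member shows a reaction energy of -11.4 kcal/mol, the cyclopropyl member one of -14.2 kcal/mol; the cyclopropyl member's reaction energy is the lower of the two, by 2.8 kcal/mol.

Taken at ωB97M-V/def2-TZVP, the reaction energy is -9.5 kcal/mol in the 4-bromophenyl member's case and -12.3 kcal/mol in the cyclopropyl member's; the cyclopropyl member's reaction energy is the lower of the two, by 2.8 kcal/mol.

On paper, the cyclopropyl member's reaction forwards and the 4-bromophenyl member's backwards add up to an exchange, whose energy is the cyclopropyl member's reaction energy less the 4-bromophenyl member's.

The 4-bromophenyl member's reaction energy shifts by +1.9 kcal/mol between B3LYP-D3(BJ)/def2-SVP and ωB97M-V/def2-TZVP; the cyclopropyl member's shifts by +1.9 kcal/mol; the difference is -2.8 kcal/mol both times: unchanged to the tenth.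

For this class the count runs over 128 pairs, which draw on 81 reactions: the median sizes are 2.7 kcal/mol for the shift of a reaction energy and 0.7 kcal/mol for the change of a difference; in eight pairs out of ten the change stays at 1.2 kcal/mol or less; ranking is possible at B3LYP-D3(BJ)/def2-SVP for 81 pairs: at ωB97M-V/def2-TZVP the ranking comes out the same in 63, opposite in none, too close to call in 18; this pair was itself counted for the class.

If a pair is a new one of this class, take the difference at ωB97M-V/def2-TZVP to be its value at B3LYP-D3(BJ)/def2-SVP: within 1.2 kcal/mol of that value eight times out of ten; of the 81 ranked pairs the ranking survives in 63; one reaction energy alone shifts by 2.7 kcal/mol in the median, at least double the 0.7 kcal/mol of a difference; the 1.2 kcal/mol reflects how the differences scatter, not how accurate either level is.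

In this pair the difference is the same to the tenth at both settings, within the rule's 1.2 kcal/mol; the ranking is the same both times: the cyclopropyl member lies lower at B3LYP-D3(BJ)/def2-SVP and at ωB97M-V/def2-TZVP.

How often such an estimate holds was counted on some computed cases of the class; for further cases it may hold less often.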